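On the board we have our step: `[Pd:4]([CH2:1][CH2:5]c1ccccc1-c1noc(c1C(=O)Nc1ccc(Cl)cc1)C)(<-[C:3]1N(C=CN1c1c(cccc1C)C)c1c(cccc1C)C)[Br:6]>>[PdH:4]<-1(<-[CH:5](c2c(cccc2)-c2c(C(Nc3ccc(cc3)Cl)=O)c(C)on2)=[CH2:1]1)([Br:6])<-[C:3]1N(c2c(C)cccc2C)C=CN1c1c(C)cccc1C`. We walk in from the chlorophenyl end: the amide nitrogen leads to a carbonyl on a five-membered isoxazole ring carrying a methyl group, that ring sits on a benzene ring, the ortho carbon of the benzene ring holds C5, C5 is bonded to C1, and C1 is bonded to Pd4. The step is the loss of a beta hydrogen from a palladium alkyl to the metal. At the start Pd4 bears a dixylyl imidazolylidene carbene and bromide. By the drawing, Pd4-H5 forms, and C5-H5 breaks; C5 joins Pd4 as part of the bound alkene. At the start H5 and C5 are held by Pd4 in an agostic contact that is not drawn. At the start C1 stands across Pd4 from C3, at the end the former H5 from Br6; forms with the ligands rearranged were not examined. The source of coordinates and energies is OrbMol v2 (a neural network potential).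

Working from the kind of step, the drawing and a short note on the start, with no number in hand, the forecaster reasoned that the start was already primed, with H5 leaning on Pd4, C5-H5 stretched and the open site on the metal filled. Only a slide of the hydrogen from C5 to the metal remained, the forecaster thought, while C1 and C5 became a side-on double bond, and that pointed to a small barrier, smaller than an open chain conformer would demand. The carbene, staying opposite C1, was judged to weaken Pd4-C1 by its strong donation and to help C1 shift toward the side-on hold, and H5 ending opposite bromide seemed to suit a hydride, which the forecaster took to lower both saddle point and product. The dixylyl groups were thought to crowd the aryl group on C5 only a little, and the flattening at C5 and the conjugation gained with the aryl ring, limited by the twisted biaryl, seemed to offset the lost carbon-hydrogen bond. With an electron-rich metal holding the alkene only moderately, the forecaster settled on a mildly uphill step, with the barrier just above it, the product side closely resembling the saddle point. The saddle point was pictured as late, with Pd4-H5 almost a full hydride bond and C5-H5 largely broken.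

Now we turn to the calculation. OrbMol v2 approximates ωB97M-V/def2-TZVPD, and a small network trained at this level on similar steps corrected its electronic energies. Energies come first. Energies are gas-phase electronic energy, measured from the starting form, save where noted. We find a saddle point 2.4 kcal/mol above the start in electronic energy. A single starting conformer stands behind the barrier. For the barrier in electronic energy the forecast was 5.0 kcal/mol, 2.6 kcal/mol too high. Counted from the start, the final form is 4.0 kcal/mol lower in electronic energy. The guess for the end minus the start in electronic energy, 3.0 kcal/mol, came out 7.0 kcal/mol too high. In one direction, forward or back, the barrier lies near the method's error. The electronic energies contain no zero-point energy, and a hydrogen moves in this step. Our board now carries a free energy barrier of 2.3 kcal/mol at 298 K and one atmosphere (low modes treated after Grimme). The free energy of the step at 298 K comes to -3.1 kcal/mol. Thermal terms stem from the uncorrected potential.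

Next we follow the moving hydrogen. C5-H5 moves from 1.19 Å in the reactant form to 1.61 Å at the saddle point. The guess for C5-H5 in the transition state, 1.50 Å, proved 0.11 Å too short. Pd4-H5 moves from 1.56 Å in the transition structure to 1.53 Å in the product form. The forecast of 1.60 Å for Pd4-H5 at the transition state came out 0.04 Å too long. In the reactant form Pd4-C5 is 2.31 Å, at the saddle point 2.23 Å. In the reactant form Pd4-C1 is 2.01 Å, at the saddle point 2.11 Å, in the product form 2.26 Å. C1-C5 is 1.49 Å in the reactant form, 1.41 Å in the transition structure and 1.36 Å in the product form. Pd4-C3 moves from 2.12 Å in the reactant form to 2.06 Å at the saddle and to 1.99 Å in the product form. In the reactant form Pd4-Br6 is 2.45 Å, at the transition state 2.51 Å, in the product form 2.56 Å. The angle C1-Pd4-Br6 goes from 90° in the reactant form to 92° in the transition structure and to 83° in the product form.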